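`C=C[C:7]#[N+:2][O-:6].C/[CH:8]=[N:1]/c1ccccc1`

Can you take me along the path of this step, from the two separate molecules to the ring?

Start with the ring of five atoms in which the bonds change: C7, N2 and O6 belong to one molecule, C8 and N1 to the other. Here is the step as drawn, with those labels on the atoms: `C=C[C:7]#[N+:2][O-:6].C/[CH:8]=[N:1]/c1ccccc1>>C=C[C:7]1=[N:2][O:6][C@@H:8](C)[N:1]1c1ccccc1`

The step drawn here, read from left to right, is a 1,3-dipolar cycloaddition of a nitrile oxide to an imine.

Read the left side atom by atom. In the first molecule, C7 carries a vinyl group and is triply bonded to N2. N2 carries the formal positive charge, and O6, bonded to N2, carries the formal negative charge. So C7, N2 and O6 make a chain of three atoms with C7 and O6 at its ends. In the other molecule, C8 carries a methyl group and a hydrogen and is doubly bonded to N1, and N1 carries a phenyl ring.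

Now the right side. The chain and the pair have closed into a ring, and two bonds form: C7-N1 and O6-C8. N1-C8 drops to a single bond, C7-N2 is drawn there as a double bond, and the formal charges on N2 and O6 are gone. The vinyl group is still on C7, the methyl group on C8 and the phenyl ring on N1.

Two conventions come in here: unless something else is named, an energy here is an electronic energy at B3LYP-D3(BJ)/def2-SVP in the gas phase, and a barrier is counted from the complex of the two partners. The bond orders are of Wiberg's kind, in the IAO basis and the charges are IAO charges.

Take the two pairs that must join, C7 with N1 and O6 with C8. 1% into the stretch of the path in which the bonds change, the electronic energy at B3LYP-D3(BJ)/def2-SVP in the gas phase stands at 8.6 kcal/mol above the complex of the two partners; C7-N1 is 2.41 Å long (bond order 0.07), O6-C8 is 2.63 Å long (0.05).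

Where on that stretch does the transition state lie? The transition state lies at 26% of the stretch of the path in which the bonds change. The two forming bonds have made 25% of their change in bond order at the transition state, on average: by that measure (under 40% early, over 60% late) it is early; where it lies on the way, in per cent of the stretch, is another measure.

And how high is it? In the calculation the climb comes out as a barrier in electronic energy above the complex of the two partners at B3LYP-D3(BJ)/def2-SVP in the gas phase that comes to 14.9 kcal/mol. Beside it stands a barrier in electronic energy above the complex of the two partners at ωB97M-V/def2-TZVP//B3LYP-D3(BJ)/def2-SVP in the gas phase that comes to 16.5 kcal/mol.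

Do C7-N1 and O6-C8 change together, or one after the other? Along the path O6-C8 lags behind C7-N1. C7-N1 is half changed at 36% of the stretch of the path in which the bonds change, and O6-C8 is half changed at 66% of that stretch. Along the path the bonds change in one stage.

Look again at C7-N1 and O6-C8, this time beyond the transition state. 74% into the stretch of the path in which the bonds change, the electronic energy at B3LYP-D3(BJ)/def2-SVP in the gas phase stands at 8.1 kcal/mol below the complex of the two partners; C7-N1 is 1.46 Å long (bond order 0.94), O6-C8 is 1.92 Å long (0.56).

At 74% of that stretch the path is not yet at its end: the energy there lies 20.0 kcal/mol above the minimum at the product end of the path. The calculation finds a reaction energy of -28.1 kcal/mol in electronic energy between the minima at the two ends of the path at B3LYP-D3(BJ)/def2-SVP in the gas phase.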